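`C/[N:2]=[N+:7](\C)[N-:5]C(=O)C(F)F.CO[C:1]#[CH:6]`

Which bonds do you have to make here, which do you have to break, and where do N2-C6 and N5-C1 come in? Read it off the reaction as drawn: `C/[N:2]=[N+:7](\C)[N-:5]C(=O)C(F)F.CO[C:1]#[CH:6]>>CO[C:1]1=[CH:6][N:2](C)[N:7](C)[N:5]1C(=O)C(F)F`. The step drawn here, read from left to right, is a 1,3-dipolar cycloaddition of an azimine to an alkyne. What is the left-hand molecule `C/[N:2]=[N+:7](\C)[N-:5]C(=O)C(F)F`? It is a chain of three nitrogens, N2, N7 and N5. N2 carries a methyl group and is double-bonded to N7, which carries a second methyl group and the formal positive charge. N5 carries the formal negative charge and a difluoroacetyl group, bound through its carbonyl carbon. And its partner `[CH:6]#[C:1]OC`? It is an alkyne of two carbons: C1 bears a methoxy group, C6 bears a hydrogen, and a triple bond joins them. Now the new bonds: N2-C6 forms, joining the methyl-bearing end of the chain to the hydrogen-bearing carbon, and N5-C1 forms, joining the acylated end to the methoxy-bearing carbon. The drawing marks no bond as breaking outright. What changes instead? N2-N7 drops to a single bond, and C6-C1 drops to a double bond. The product `CO[C:1]1=[CH:6][N:2](C)[N:7](C)[N:5]1C(=O)C(F)F` is a five-membered ring of C1, C6, N2, N7 and N5, with no formal charges. All energies are electronic energies in the gas phase; reaction energies are differences between the separate, relaxed molecules of the two sides; the geometries come from B3LYP-D3(BJ)/def2-SVP and stay the same at both levels. For this step the calculation gives a reaction energy of -70.0 kcal/mol at B3LYP-D3(BJ)/def2-SVP and of -58.6 kcal/mol at B3LYP-D3(BJ)/def2-TZVP; the shift is +11.4 kcal/mol. Among the 413 steps counted for this class, the shift has its median at +9.5 kcal/mol; +7.8 kcal/mol to +11.4 kcal/mol holds eight of ten; this step is among those counted and lies at the upper end of that span. As to a further step of the class, the estimate of the reaction energy at B3LYP-D3(BJ)/def2-TZVP is the value at B3LYP-D3(BJ)/def2-SVP plus 9.5 kcal/mol, allowing 1.9 kcal/mol, that span's farthest reach from its median; it is the shift's spread that the margin measures: how near either level comes to the true value is another matter. On this step: -70.0 kcal/mol plus 9.5 kcal/mol gives -60.5 kcal/mol, against -58.6 kcal/mol at B3LYP-D3(BJ)/def2-TZVP; 1.9 kcal/mol apart, inside the margin.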